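The forecaster thought at once of an acetyl group changing hands inside one molecule while a small ring closes. That much can be read off the drawing. The reactant is `CC(=O)ONC(N)=O`, with labels `C[C:1](=O)[O:4]N[C:3](N)=[O:9]`, and the product is `C[C:1](=O)[O:9][C:3]1(N)N[O:4]1`. In the reactant the acetyl carbon C1 is bonded to O4, O4 is bonded to a nitrogen, and that nitrogen is bonded to C3, which carries an amino group and the doubly bonded O9. In the product C1 sits on O9, and C3, the nitrogen and O4 make up a three-membered ring. C1-O4 breaks. C1-O9 forms. C3-O4 forms. C3-O9 drops to a single bond. The reacting atoms C1, O4, C3 and O9 form a ring of four atoms at the saddle point.

What did the forecaster make of this? The forecaster reasoned that a small ring with two heteroatoms would be costly to build. It reasoned that giving up the carbonyl group at C3 would add to that cost. The reaction should therefore be strongly uphill, in the forecaster's view. The forecaster inferred that the transition state would then look like the product and be late. It pictured the acetyl group largely detached from O4, with C1-O4 expected to be clearly stretched. The new ring bond C3-O4 was expected to be fairly short already. The forecaster argued that the amino group and the acetyl carbonyl oxygen would help somewhat, but that neither could offset the cost. The barrier should accordingly be high.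

What has to be known first is the geometry at the saddle point, beginning with the ring closure. The optimised structure has C3-O4 measuring 1.94 Å at the transition state, against C3-O4 measuring 1.37 Å at the product end of the path. The blind forecast of 1.85 Å for C3-O4 at the transition state was 0.09 Å too short, which counts as a hit.

How far has the acetyl carbon moved away from its old oxygen? The bond starts as C1-O4 measuring 1.38 Å at the reactant end of the path, and the calculation finds C1-O4 measuring 2.29 Å at the transition state. On this distance, the forecast of 1.95 Å for C1-O4 was 0.34 Å too short.

And the bond to the new oxygen? Here the saddle point shows C1-O9 measuring 1.50 Å, to be set beside C1-O9 measuring 1.39 Å at the product end of the path.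

Lengths alone do not say how much bonding is present, and for that a definition is needed: the bond orders are of Wiberg's kind, in the IAO basis and the charges are IAO charges, at B3LYP-D3(BJ)/def2-SVP. For the ring bond, C3-O4 has made 28% of its change in bond order at the transition state. For the acetyl carbon's new bond, C1-O9 has made 76% of its change in bond order, and for its old one, C1-O4 has made 86% of its change in bond order. Between the ring bond and the new acyl bond, the bond order of C3-O4 at the transition state, 0.28, is smaller than that of C1-O9, 0.74. As for the sequence, along the path C3-O4 lags behind C1-O4, and along the path C1-O9 changes before C3-O4. Where does the charge sit meanwhile? The oxygen that is let go appears as O4 with a charge of -0.27 e at the reactant end of the path and then as O4 with a charge of -0.58 e at the transition state. The oxygen that takes up the acetyl group appears as O9 with a charge of -0.49 e at the reactant end of the path and as O9 with a charge of -0.36 e at the transition state.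

How far along is the whole change? In the computed bond orders, on average the three forming and breaking bonds stand at 63% of their change in bond order. As to the place of the saddle point on the path, the blind forecast that the transition state would be late holds: the transition state is late.

There remains the energy, and before any value the convention must be fixed: energies are given in electronic energy at ωB97M-V/def2-TZVP//B3LYP-D3(BJ)/def2-SVP in the gas phase, unless something else is named, and a barrier is counted from the minimum at the reactant end of the path. The product end lies at a 36.2 kcal/mol reaction energy in electronic energy between the minima at the two ends of the path at ωB97M-V/def2-TZVP//B3LYP-D3(BJ)/def2-SVP in the gas phase. The climb to the saddle point comes out as a barrier in electronic energy above the minimum at the reactant end of the path at ωB97M-V/def2-TZVP//B3LYP-D3(BJ)/def2-SVP in the gas phase that comes to 60.8 kcal/mol. Against that value, the blind forecast of 52.0 kcal/mol for the barrier in electronic energy above the minimum at the reactant end of the path at ωB97M-V/def2-TZVP//B3LYP-D3(BJ)/def2-SVP in the gas phase was 8.8 kcal/mol too low.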